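`[cH:5]1[cH:1][n:10][n:11][cH:2][n:9]1.CC/[CH:7]=[CH:4]/C`

Let us read the drawing before anything else. In the six-membered ring, C2 stands between two nitrogens, N9 and N11, and C1 has N10 and the ring carbon C5 as its neighbours. On the alkene, C7 carries the ethyl group and C4 carries the methyl group, so each alkene carbon bears one alkyl group and one hydrogen. We write the step down as drawn: `[cH:5]1[cH:1][n:10][n:11][cH:2][n:9]1.CC/[CH:7]=[CH:4]/C>>CC[C@@H:7]1[C@H:1]2[CH:5]=[N:9][C@H:2]([N:11]=[N:10]2)[C@H:4]1C`. As drawn, from left to right, this step is a Diels-Alder reaction of an azine with an alkene.

We see two new bonds in the bicyclic product, C1-C7 and C2-C4. C7-C4 drops to a single bond. N10-N11 rises to a double bond in the bridge, and C5-N9 rises to a double bond as well.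

What would one expect from these structures alone? The forecaster reasoned that the path should run in one stage through a single transition state. It argued that the ring was electron-poor and wanted a strong donor, and that a plain dialkyl alkene would donate only weakly. Losing the stabilisation of the ring should add to the cost, and two carbons that must pyramidalise should add to it too. The forecaster concluded that the barrier should stand above that of a strongly donating partner. The forecaster reasoned that C2 was the most electron-poor carbon of the ring because it sat between two nitrogens. C2-C4 should therefore change first, and C1-C7 should change later along the path. The transition state should sit near the middle of the path, and it should be neither early nor late.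

We walk along the path now. Unless the sentence names something else, read every energy as electronic energy at B3LYP-D3(BJ)/def2-SVP in the gas phase and every barrier as measured from the complex of the two partners. The bond orders are of Wiberg's kind, in the IAO basis.

The atoms to watch are C1, C7, C2 and C4: at 23% of the stretch of the path in which the bonds change, the electronic energy at B3LYP-D3(BJ)/def2-SVP in the gas phase is 16.7 kcal/mol above the complex of the two partners, with C1-C7 at 2.46 Å (bond order 0.12), C2-C4 at 2.44 Å (0.12).

Where does the transition state lie? The transition state lies at 53% of the stretch of the path in which the bonds change. On the character of that saddle point, the blind forecast that the transition state would be central holds: at the transition state the two forming bonds stand, on average, at 42% of their change in bond order; under 40% counts as early and over 60% as late, so it is central; the per cent of the stretch measures something else, the place on the way. The height of that saddle point comes out as a barrier of 24.9 kcal/mol at ωB97M-V/def2-TZVP//B3LYP-D3(BJ)/def2-SVP in the gas phase, in electronic energy, above the complex of the two partners. The path itself shows a barrier of 23.2 kcal/mol at B3LYP-D3(BJ)/def2-SVP in the gas phase, in electronic energy, above the complex of the two partners. The blind forecast of 28.0 kcal/mol for the barrier in electronic energy above the complex of the two partners at B3LYP-D3(BJ)/def2-SVP in the gas phase was 4.8 kcal/mol too high.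

Do the two forming bonds change together or one after the other? The blind forecast that C2-C4 would change before C1-C7 along the path does not hold: along the path C2-C4 and C1-C7 change together. The forecast that the path would run in one stage holds: along the path the bonds change in one stage.

Past the saddle point, C1-C7 and C2-C4 are again the contacts to read: at 76% of the stretch of the path in which the bonds change, the electronic energy at B3LYP-D3(BJ)/def2-SVP in the gas phase is 15.1 kcal/mol above the complex of the two partners, with C1-C7 at 1.93 Å (bond order 0.69), C2-C4 at 1.88 Å (0.70).

From the point at 76% of that stretch the energy has 23.6 kcal/mol yet to fall to the minimum at the product end of the path. The calculation gives a -8.5 kcal/mol reaction energy at B3LYP-D3(BJ)/def2-SVP in the gas phase, in electronic energy, between the minima at the two ends of the path. With the geometries unchanged, a better level, ωB97M-V/def2-TZVP, gives this step a reaction energy of -14.4 kcal/mol.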